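`C[N:3]=[N+:7]=[N-:4].CC(=O)OCC[C:8]#[CH:5]>>CC(=O)OCC[c:8]1[n:3](C)[n:7][n:4][cH:5]1`

`CC[N:3]=[N+:7]=[N-:4].CC(=O)OCC[C:8]#[CH:5]>>CC[n:3]1[n:7][n:4][cH:5][c:8]1CCOC(C)=O`

The two reactions drawn here belong to one class: read from left to right, each is a 1,3-dipolar cycloaddition of an azide to an alkyne.

Same alkyne in both, and the same reacting atoms: the methyl member and the ethyl member each join an azide chain N3, N7, N4 to the alkyne carbons C8 and C5. The alkyne is `[CH:5]#[C:8]CCOC(C)=O`, a terminal alkyne: C5 carries the hydrogen, and C8 carries a two-carbon chain that ends in the oxygen of an acetate ester. The azide is `C[N:3]=[N+:7]=[N-:4]` in the methyl member and `CC[N:3]=[N+:7]=[N-:4]` in the ethyl member; N7 is the central nitrogen, with the formal positive charge, and N4 is the terminal one, with the formal negative charge. Two bonds form, N3-C8 and N4-C5, and no bond breaks as drawn. N7 stays between N3 and N4, and C8 stays bonded to C5. The one group that changes is the substituent on N3: methyl in the methyl member, ethyl in the ethyl member. It sits directly on an atom that gains a bond. Each product is a triazole, a five-membered ring of three nitrogens and two carbons. There the alkyl group on N3 stands next to the ester chain on C8, and C5 keeps its hydrogen.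

The two barriers have the same kind of zero: the separated molecules; a gap is called only where it is larger than 1.0 kcal/mol; the numbers compared are electronic energies at B3LYP-D3(BJ)/def2-SVP; no structure is optimised anew in the solvent model: the geometries are the gas-phase ones.

In the gas phase, the methyl member has a barrier of 10.8 kcal/mol and the ethyl member one of 12.0 kcal/mol; the methyl member's is the lower by 1.2 kcal/mol.

In a conductor-like polarizable continuum model of toluene the calculation gives 12.6 kcal/mol for the methyl member and 13.2 kcal/mol for the ethyl member: the two lie 0.6 kcal/mol apart, too close to call.

Set against the gas phase, the conductor-like model of toluene moves the methyl member's barrier by +1.8 kcal/mol and the ethyl member's by +1.2 kcal/mol: the gap (the ethyl member's barrier less the methyl member's) goes from +1.2 kcal/mol to +0.6 kcal/mol and so moves by 0.6 kcal/mol.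

Across 510 counted pairs of 385 reactions in this class, a barrier's move has a median size of 1.1 kcal/mol, a gap's move one of 0.2 kcal/mol, and eight of ten gaps move by no more than 0.5 kcal/mol; among the 267 pairs with a called gap in the gas phase the order is the same in the conductor-like model of toluene for 241, the other way round for none and too close to call for 26; the count takes in this pair too.

Turning to a further pair of the class, the gap in the conductor-like model of toluene is estimated as the gap in the gas phase, plus or minus 0.5 kcal/mol in eight cases of ten; the barriers themselves move at least twice as far: 1.1 kcal/mol in the median against 0.2 kcal/mol; these numbers are on the change of medium alone, not on how true the continuum model is.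

The gap of this pair moves by 0.6 kcal/mol, which lies beyond the 0.5 kcal/mol that covers eight cases of ten; the methyl member has the lower barrier in the gas phase; in the conductor-like model of toluene the two are too close to call.

How often such an estimate holds was counted on some computed cases of the class; for further cases it may hold less often.

The gas-phase barriers are better taken from ωB97M-V/def2-TZVP, which on the same geometries gives 17.6 kcal/mol for the methyl member and 19.1 kcal/mol for the ethyl member.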